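`[CH:4]#[N+:5][NH-:7].Fc1cc(F)cc([C:1]#[CH:2])c1>>Fc1cc(F)cc(-[c:1]2[cH:4][n:5][nH:7][cH:2]2)c1`

`[CH:4]#[N+:5][NH-:7].Fc1c(F)c(F)c([C:1]#[CH:2])c(F)c1F>>Fc1c(F)c(F)c(-[c:1]2[cH:4][n:5][nH:7][cH:2]2)c(F)c1F`

The two reactions drawn here belong to one class: read from left to right, each is a 1,3-dipolar cycloaddition of a nitrile imine to an alkyne.

The single change between the two drawings is the aryl ring on C1 of the alkyne. The 3,5-difluorophenyl member has fluorine on two ring carbons and hydrogen on three others; the pentafluorophenyl member has fluorine on all five of those carbons. The sixth carbon of the ring is the one joined to C1. That puts the changed group directly on a reacting atom: C1 is one of the two alkyne carbons that takes a new bond.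

The other partner is the same in both reactions, a chain of three atoms. C4 carries one hydrogen and is triple-bonded to N5, which has the formal positive charge. N5 is joined to N7, which carries one hydrogen and the formal negative charge. The alkyne is a terminal one: C1 and C2 share the triple bond, and C2 carries a hydrogen.

Two bonds form in both members, C4-C1 and N7-C2, and these tie the two ends of the chain to the two alkyne carbons. No bond breaks as drawn. The product of each member is a pyrazole, a five-membered ring running C1, C4, N5, N7, C2 and back to C1, with the hydrogen still on N7 and the aryl group still on C1.

Gaps of 1.0 kcal/mol or less are left uncalled; all barriers here are electronic energies from one level, B3LYP-D3(BJ)/def2-SVP; the two barriers have the same kind of zero: the separated molecules; the energies in both media rest on the geometries optimised in the gas phase. In the gas phase the calculation gives 6.5 kcal/mol for the 3,5-difluorophenyl member and 5.2 kcal/mol for the pentafluorophenyl member, a gap of 1.3 kcal/mol with the pentafluorophenyl member as the lower. In a conductor-like polarizable continuum model of toluene one finds a barrier of 7.7 kcal/mol for the 3,5-difluorophenyl member and of 6.4 kcal/mol for the pentafluorophenyl member: the pentafluorophenyl member has the lower barrier, by 1.3 kcal/mol. Set against the gas phase, the conductor-like model of toluene moves the 3,5-difluorophenyl member's barrier by +1.2 kcal/mol and the pentafluorophenyl member's by +1.2 kcal/mol: taken as the pentafluorophenyl member's barrier less the 3,5-difluorophenyl member's, the gap is -1.3 kcal/mol before the change and after, the same to the tenth. For the 107 pairs counted in this class, which 111 reactions make up, a gap moves by 0.2 kcal/mol in the median where a barrier moves by 1.2 kcal/mol (sizes alone), and by 0.4 kcal/mol or less in eight pairs of ten; 50 of the pairs have a gap that is called in the gas phase: in the conductor-like model of toluene the order is kept in 47 of these, turned round in none and too close to call in 3; the class's count takes in this pair too. Should a further pair of this class come up, the gap in the conductor-like model of toluene is estimated as the gap in the gas phase, plus or minus 0.4 kcal/mol in eight cases of ten; a single barrier is another matter: its median move, 1.2 kcal/mol, is at least twice the gap's, 0.2 kcal/mol; the 0.4 kcal/mol comes from the spread of the gaps' moves and says nothing of the error of the continuum model. With 0.0 kcal/mol, the move of this pair's gap lies within the allowance of 0.4 kcal/mol; the pentafluorophenyl member has the lower barrier in the gas phase and in the conductor-like model of toluene alike: the order holds.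

How often such an estimate holds was counted on some computed cases of the class; for further cases it may hold less often.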